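`C[C:7](=[O:9])[C@H:8](c1cccnc1)[SiH:4](C)C>>C/[C:7]([O:9][SiH:4](C)C)=[CH:8]\c1cccnc1`

`C[C:7](=[O:9])[C@H:8](c1ccccn1)[SiH:4](C)C>>C/[C:7]([O:9][SiH:4](C)C)=[CH:8]\c1ccccn1`

One class holds both reactions shown: taken from left to right as drawn, either one is a 1,3-shift of a silyl group from carbon to oxygen.

The one change between the two structures lies in the pyridyl group on C8: in the 3-pyridyl member one ring carbon stands between the ring nitrogen and the ring carbon bonded to C8, and in the 2-pyridyl member the ring nitrogen is bonded directly to that ring carbon. For both members alike, the left-hand side is a methyl ketone: C7 is the carbonyl carbon, double-bonded to O9 and singly bonded to C8, and C8 is a stereocentre that carries a hydrogen, the pyridyl group and the dimethylsilyl group through Si4. The right-hand side is a silyl enol ether, with the dimethylsilyl group on O9. It has the new bond Si4-O9, and Si4-C8 is lost. C7-O9 drops to a single bond, and C8-C7 rises to a double bond, drawn with a defined geometry, so C8 is no longer a stereocentre. On each side the changed group stands directly on C8, one of the atoms whose bonds change.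

Reaction energies are ranked with their signs, the more negative being the lower, and not ranked at 1.0 kcal/mol or less apart; the structures of reactants and products were optimised once, at B3LYP-D3(BJ)/def2-SVP, and both levels use them; gas phase and electronic energy are common to the four reaction energies; both reaction energies are defined alike: the difference between the reactant and the product, each at its lowest located minimum, with the left-hand side subtracted.

At B3LYP-D3(BJ)/def2-SVP, -7.4 kcal/mol is computed as the reaction energy of the 3-pyridyl member, -9.7 kcal/mol as that of the 2-pyridyl member: a difference of 2.3 kcal/mol, and the 2-pyridyl member lies lower.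

At ωB97M-V/def2-TZVP the 3-pyridyl member shows a reaction energy of -8.9 kcal/mol, the 2-pyridyl member one of -9.3 kcal/mol: too close to call, the difference being 0.4 kcal/mol.

The difference, the 2-pyridyl member's reaction energy less the 3-pyridyl member's, is what a formal exchange would cost or give: the 2-pyridyl member's reaction forwards together with the 3-pyridyl member's backwards.

Putting ωB97M-V/def2-TZVP in place of B3LYP-D3(BJ)/def2-SVP shifts the 3-pyridyl member's reaction energy by -1.5 kcal/mol and the 2-pyridyl member's by +0.4 kcal/mol; the difference reads -2.3 kcal/mol at B3LYP-D3(BJ)/def2-SVP and -0.4 kcal/mol at ωB97M-V/def2-TZVP and so changes by 1.9 kcal/mol.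

The count for this class covers 196 pairs built from 185 reactions: a reaction energy shifts by 1.6 kcal/mol in the median, a difference by 0.6 kcal/mol (sizes only); eight in ten differences change by 1.2 kcal/mol at most; a lower member can be named at B3LYP-D3(BJ)/def2-SVP in 145 pairs: at ωB97M-V/def2-TZVP the same member is lower in 129, the other in none, and the call is too close in 16; this pair was itself counted for the class.

In the case of one more pair from this class, carry the difference at B3LYP-D3(BJ)/def2-SVP over unchanged; eight times out of ten the difference at ωB97M-V/def2-TZVP lies within 1.2 kcal/mol of that; the lower member stays the lower in 129 of 145 pairs that can be ranked; for a single reaction energy the median shift is 1.6 kcal/mol: at least twice a difference's 0.6 kcal/mol; agreement between the two settings is counted; the accuracy of either level is a separate matter.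

This pair's own difference changes by 1.9 kcal/mol between the two settings, outside the rule's 1.2 kcal/mol; at B3LYP-D3(BJ)/def2-SVP the lower reaction energy belongs to the 2-pyridyl member; at ωB97M-V/def2-TZVP the call is too close.

How often such an estimate holds was counted on some computed cases of the class; for further cases it may hold less often.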